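On seeing `CC(C)/[CH:6]=[S+:1]/[O-:2].c1cc([CH:8]=[CH2:4])co1>>CC(C)[C@H:6]1[S:1][O:2][CH2:4][C@@H:8]1c1ccoc1` the forecaster thought of a single step in which the ring closes. As drawn, from left to right, this step is a 1,3-dipolar cycloaddition of a sulfine (a thiocarbonyl oxide) to an alkene. Partner A is `CC(C)/[CH:6]=[S+:1]/[O-:2]`, which bears S1, O2 and C6, and partner B is `[CH2:4]=[CH:8]c1ccoc1`, which bears C4 and C8.

The drawing settles the connectivity. Partner A carries an isopropyl group on C6, and S1 links C6 to O2. Partner B carries the furan ring on C8, and C4 is its methylene end. The bonds C6-C8 and O2-C4 form, while C6-S1 and C8-C4 each drop to a single bond. The product ring has five atoms: C6, S1, O2, C4 and C8.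

The forecaster reasoned that no bond would break outright. It judged that the barrier would be the cost of distorting both fragments, offset by the onset of bonding. The forecaster argued that C4 was the electron-rich end of partner B since the furan ring could stabilize positive character on C8. It reasoned that C6 was the electrophilic end of partner A and O2 the nucleophilic end. It judged that joining C6 to C8 and O2 to C4 paired the sites of largest frontier coefficient in the less favorable way. A fairly asynchronous transition state was therefore expected. C6-C8 should be considerably more developed, with C8 pictured as the most polarizable carbon of the alkene. O2-C4 should stay weak and long, since oxygen was thought to be a hard, poorly polarizable terminus. The forecaster guessed a distance for each of the two forming bonds. It pictured both as still long, and it assumed that the double bonds had lost only part of their pi character. The forecaster concluded that the transition state would be central, and it guessed a figure for the barrier.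

The calculation locates the exo transition state, with the reacting atoms in a ring of five. This saddle point has a single imaginary frequency of 448i cm-1, and along the path the bonds change in one stage. Within that mode, C6-C8 makes up 46% of the stretching of the two forming bonds in the imaginary mode, and O2-C4 makes up 54% of the stretching of the two forming bonds in the imaginary mode.

Distances come next. The optimised geometry has C6-C8 at 2.30 Å at the transition state. The forecast of 2.25 Å for C6-C8 is 0.05 Å shorter than the calculated value and counts as a hit. The second contact stands at O2-C4 at 2.03 Å. The forecast of 2.55 Å for O2-C4 is 0.52 Å longer than the calculated value. The path finishes with C6-C8 at 1.56 Å at the product end of the path and O2-C4 at 1.41 Å.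

Distances alone leave open how far the bonding has come. By bond order is meant the Wiberg bond order in the IAO basis, by charge the IAO charge, at B3LYP-D3(BJ)/def2-SVP. The saddle point carries C6-C8 with a bond order of 0.34 at the transition state and O2-C4 with a bond order of 0.40. Beside them stand C6-S1 with a bond order of 1.33, C8-C4 with a bond order of 1.46 and S1-O2 with a bond order of 1.11. On the scale of the whole path, C6-C8 stands at 35% of its change in bond order, and O2-C4 stands at 40% of its change in bond order. The blind forecast that C6-C8 would be considerably more developed does not hold: by bond order, O2-C4 is slightly ahead. On average the two forming bonds stand at 38% of their change in bond order, and the structure has a synchronicity of 0.93 at the transition state. The blind forecast that the transition state would be central does not hold: this is an early transition state.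

The two partners also exchange some charge on the way up. Here partner B has given up 0.06 e of charge at the transition state, and partner A has taken up 0.06 e of charge at the transition state. Among the frontier orbitals, the gap from the HOMO of partner B to the LUMO of partner A at B3LYP-D3(BJ)/def2-SVP, 4.2 eV, is smaller than the gap from the HOMO of partner A to the LUMO of partner B at B3LYP-D3(BJ)/def2-SVP, 6.1 eV.

Energies enter last. Throughout, unless something else is named, an energy here is an electronic energy at PBE0-D3(BJ)/def2-TZVP on geometries from B3LYP-D3(BJ)/def2-SVP in the gas phase, and a barrier is counted from the separated molecules. The step as drawn has a reaction energy of -31.9 kcal/mol in electronic energy between the separate, relaxed molecules of the two sides at PBE0-D3(BJ)/def2-TZVP//B3LYP-D3(BJ)/def2-SVP in the gas phase. For the climb to the saddle point, the calculation arrives at a barrier in electronic energy above the separated molecules at PBE0-D3(BJ)/def2-TZVP//B3LYP-D3(BJ)/def2-SVP in the gas phase that comes to 17.1 kcal/mol. The blind forecast of 15.0 kcal/mol for the barrier in electronic energy above the separated molecules at PBE0-D3(BJ)/def2-TZVP//B3LYP-D3(BJ)/def2-SVP in the gas phase lies 2.1 kcal/mol under the calculated value.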